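Two bonds have to be made in `C1C[N+:1]([O-:4])=[CH:5]C1.c1cncc(C[C:2]#[CH:7])c1>>c1cncc(C[C:2]2=[CH:7][C@H:5]3CCC[N:1]3[O:4]2)c1`: C5-C7 and O4-C2. C5-N1 drops to a single bond. In the drawing, C7-C2 is a triple bond on the left and a double bond on the right. As drawn, from left to right, this step is a 1,3-dipolar cycloaddition of a nitrone to an alkyne.

I take the structures one at a time. The left partner is `[O-:4][N+:1]1=[CH:5]CCC1`, a five-membered ring. N1 sits in that ring and holds O4 outside it. N1 bears the formal plus charge and O4 the formal minus charge. C5 is the ring carbon double-bonded to N1, and it holds one hydrogen. The right partner is `[CH:7]#[C:2]Cc1cccnc1`. C7 is the end carbon of the alkyne and holds one hydrogen. C2 is the inner alkyne carbon. It carries a methylene group, and that group links it to a pyridine ring. So the pairing is fixed by the drawn product: O4 goes to C2, and C5 goes to C7.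

I check that against `[CH:7]1=[C:2](Cc2cccnc2)[O:4][N:1]2CCC[C@H:5]12`. It has two fused five-membered rings. One of them is new. I walk round it: O4, N1, C5, C7, C2, and back to O4. N1 stays bonded to O4 and to C5. C5 now carries its hydrogen as a drawn stereocentre. The double bond of that ring runs between C2 and C7. That is all the drawing gives me.

Now I need numbers, and I fix how to read them. For the bonds, charges are IAO charges and bond orders are Wiberg bond orders in the IAO basis. For the energies, unless the sentence names something else, read every energy as electronic energy at B3LYP-D3(BJ)/def2-SVP in the gas phase and every barrier as measured from the complex of the two partners.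

What height does the transition state reach? The climb comes out as a barrier of 16.4 kcal/mol in electronic energy above the complex of the two partners at B3LYP-D3(BJ)/def2-SVP in the gas phase. Right beside it stands a barrier of 18.7 kcal/mol in electronic energy above the complex of the two partners at ωB97M-V/def2-TZVP//B3LYP-D3(BJ)/def2-SVP in the gas phase.

Where on the path does the transition state lie? The transition state is reached at 39% of the stretch of the path in which the bonds change. Judged by how far the bond changes have come at the transition state, 31% on average (under 40% early, over 60% late), the transition state is early; the per cent of the stretch says where it lies on the way, which is another measure. The path runs in one stage.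

I go on toward the product end. How far have C5-C7 and O4-C2 come at the next point I look at? 51% of the way along the stretch of the path in which the bonds change, the electronic energy at B3LYP-D3(BJ)/def2-SVP in the gas phase lies 14.0 kcal/mol above the complex of the two partners; C5-C7 measures 2.02 Å (bond order 0.54), O4-C2 measures 2.03 Å (0.43).

I stay with C5-C7 and O4-C2 and move on toward the product side. 98% of the way along that stretch, the energy lies at -30.9 kcal/mol; C5-C7 measures 1.58 Å (bond order 0.97), O4-C2 measures 1.45 Å (0.96).

At 98% of that stretch the path is not yet at its end: the energy there lies 9.0 kcal/mol above the minimum at the product end of the path. The calculation gives a -39.9 kcal/mol reaction energy in electronic energy between the minima at the two ends of the path at B3LYP-D3(BJ)/def2-SVP in the gas phase.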